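Put yourself in front of the two drawings, with nothing else at hand. The forecaster pictured a closed loop of reacting atoms in which everything happens in a single cyclic event. It reasoned that no separation of charge would be needed for this.

Let us fix names before we go on: partner A is `C#[C:6][CH2:4][OH:7]`, which bears H7, C4, C6 and O7, and partner B is `CO[C:3]#[N:9]`, which bears C3 and N9. What must change? H7 leaves O7 and goes to N9, so O7-H7 breaks and H7-N9 forms. The alkynyl carbon C6 leaves the carbinol carbon C4 and attaches to the cyano carbon C3, so C4-C6 breaks and C6-C3 forms. Out come `C=O` and `[H]/N=C(\C#C)OC`. The reacting atoms at the transition state make a ring of six.

How did the forecaster get to a barrier? The forecaster reasoned that the methoxy group on C3 would make that carbon a poorer target for C6, so that the barrier should go up. It thought that the alkynyl carbon could carry some negative character as it departs, which should help the cleavage at C4. The forecaster judged that giving up a strong carbon-carbon bond and the hydroxyl bond to hydrogen at once would still be costly. From that it guessed its barrier.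

And the geometry? The forecaster expected the hydrogen to be well on its way to N9 while the new carbon-carbon contact would still be long. The forecaster concluded that the transition state would be central, since it thought that both the hydrogen transfer and the carbon-carbon event would be midway.

Now to the calculation, and geometry comes before energy. Where does C6 stand at the saddle point? The optimised structure has a C6-C3 distance of 1.65 Å at the transition state, to be set beside a C6-C3 distance of 1.45 Å at the product end of the path. On this carbon-carbon contact, the blind forecast of 2.15 Å for C6-C3 at the transition state came out 0.50 Å too long. The bond that C6 gives up shows a C4-C6 distance of 1.68 Å, against a C4-C6 distance of 1.48 Å at the reactant end of the path.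

Where is the hydrogen? You find an H7-N9 distance of 1.24 Å at the transition state and an O7-H7 distance of 1.21 Å. The forecast of 1.30 Å for H7-N9 came out 0.06 Å too long, which counts as a hit.

How far has each bond come? A word on conventions: the charges are IAO charges and the bond orders are of Wiberg's kind, in the IAO basis, at B3LYP-D3(BJ)/def2-SVP. For the carbon that changes hands, C6-C3 has covered 68% of the way to its product bond order at the transition state, while C4-C6 has covered 29% of the way to its product bond order. For the hydrogen, H7-N9 has covered 50% of the way to its product bond order, and O7-H7 has covered 51% of the way to its product bond order. Over the whole ring, the four forming and breaking bonds have made 49% of their change in bond order on average. Regarding the look of the saddle point, the blind forecast that the transition state would be central holds: the transition state is central.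

What does it cost the two molecules to reach this shape? Here the convention for energies is needed: the level is M06-2X/def2-TZVP//B3LYP-D3(BJ)/def2-SVP in the gas phase and the energies are given in electronic energy, unless something else is named; a barrier is counted from the complex of the two partners. Splitting the saddle point into its two fragments, the electronic distortion energy of partner A at B3LYP-D3(BJ)/def2-SVP in the gas phase, 50.2 kcal/mol, is larger than that of partner B, 29.5 kcal/mol. Against this stands an electronic interaction energy of -46.4 kcal/mol between the two distorted partners at the transition state at B3LYP-D3(BJ)/def2-SVP in the gas phase.

How high is the climb, then? Here with the saddle point and the minima on both sides kept as optimised at B3LYP-D3(BJ)/def2-SVP, the barrier in electronic energy above the complex of the two partners in the gas phase comes to 44.3 kcal/mol at B3LYP-D3(BJ)/def2-SVP, 57.1 kcal/mol at ωB97M-V/def2-TZVP and 57.0 kcal/mol at M06-2X/def2-TZVP. For the end of the path the computation yields a reaction energy of 3.7 kcal/mol in electronic energy between the minima at the two ends of the path at M06-2X/def2-TZVP//B3LYP-D3(BJ)/def2-SVP in the gas phase. The number you came for is a barrier in electronic energy above the complex of the two partners at M06-2X/def2-TZVP//B3LYP-D3(BJ)/def2-SVP in the gas phase that comes to 57.0 kcal/mol. Set against that value, the blind forecast of 42.0 kcal/mol for the barrier in electronic energy above the complex of the two partners at M06-2X/def2-TZVP//B3LYP-D3(BJ)/def2-SVP in the gas phase came out 15.0 kcal/mol too low.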